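Look at the two structures with me, and begin where the forecaster began. The forecaster pictured an acyl group sliding from carbon to oxygen while a small ring closes. Here is what anyone can read off the drawing. The starting acid is `C[C:6](C)(O[C:3](O)=[O:9])[C:5](=O)O` and the product is `C[C:6]1(C)O[C:3]1(O)[O:9][C:5](=O)O`. C6 is the quaternary carbon with two methyl groups. C5 is the carbon of the carboxyl group attached to it. C3 is the carbonate carbon, joined to C6 through a bridging oxygen, and O9 is its carbonyl oxygen. What has to happen? C6-C5 breaks, C5-O9 forms, C6-C3 forms, and C3-O9 drops to a single bond. The product holds a ring of three atoms: C6, C3 and the bridging oxygen.

How did the reasoning go on from there? The forecaster reasoned that nothing leaves the molecule, so that everything would have to pass through one tight cyclic arrangement. It reasoned that the product should be poor in energy, an oxirane with two oxygen substituents on one ring carbon. The forecaster judged that a strong carbon-carbon bond would be traded for a carbon-oxygen bond. From that the forecaster concluded that the transition state should look like the product and lie late on the path. The methyl groups, it thought, would not reduce the cost of breaking the bond from C6 to the carboxyl carbon. The forecaster therefore expected a very high barrier. Both forming bonds were expected to be already quite short at the top, the one to O9 the shorter of the two.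

Now to the calculation, and geometry comes before energy. The reacting atoms form a ring of four atoms at the saddle point: C6, C3, O9 and C5. The optimised saddle point carries a single imaginary frequency of 654i cm-1. How close has C6 come to C3? The structure has C6-C3 measuring 1.95 Å at the transition state, against C6-C3 measuring 1.46 Å at the product end of the path. The blind forecast of 2.05 Å for C6-C3 at the transition state is 0.10 Å longer than the calculated value and counts as a hit. And the oxygen reaching for the carboxyl carbon? Here you find C5-O9 measuring 1.46 Å, to be set beside C5-O9 measuring 1.34 Å at the product end of the path. On that distance, the blind forecast of 1.85 Å for C5-O9 at the transition state is 0.39 Å longer than the calculated value. The bond being given up is C6-C5 measuring 1.54 Å at the reactant end of the path, and then C6-C5 measuring 2.19 Å at the transition state.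

Lengths are one way of asking how far a bond has come; bond orders are another. A word on definitions: bond orders are Wiberg bond orders in the IAO basis and charges are IAO charges, at B3LYP-D3(BJ)/def2-SVP. By that count, C6-C3 stands at 33% of its change in bond order at the transition state. For the oxygen, C5-O9 stands at 73% of its change in bond order, and for the departing carboxyl group, C6-C5 stands at 69% of its change in bond order. As for the sequence, along the path C5-O9 changes before C6-C3, and the path has a single stage. What moves in the imaginary mode? Of the stretching of the three forming and breaking bonds in the imaginary mode, C6-C5 makes up 45%, and of the stretching of the three forming and breaking bonds in the imaginary mode, C6-C3 makes up 43%.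

Do the charges shift on the way up? On the quaternary carbon the calculation finds a charge of 0.20 e on C6 at the reactant end of the path and a charge of 0.01 e on C6 at the transition state. The carbonyl oxygen shows a charge of -0.47 e on O9 at the reactant end of the path and a charge of -0.34 e on O9 at the transition state.

Where on the path does the saddle point sit, then? The three forming and breaking bonds have made 58% of their change in bond order on average. The blind forecast that the transition state would be late does not hold: this is a central transition state.

Only the energies are left. You need the convention before any number: what follows is electronic energy at ωB97M-V/def2-TZVP on geometries from B3LYP-D3(BJ)/def2-SVP in the gas phase wherever nothing else is named, with each barrier counted from the minimum at the reactant end of the path. From end to end, the step comes with a 32.1 kcal/mol reaction energy in electronic energy between the minima at the two ends of the path at ωB97M-V/def2-TZVP//B3LYP-D3(BJ)/def2-SVP in the gas phase. How high is the top? The climb amounts to a 95.0 kcal/mol barrier in electronic energy above the minimum at the reactant end of the path at ωB97M-V/def2-TZVP//B3LYP-D3(BJ)/def2-SVP in the gas phase. The blind forecast of 60.0 kcal/mol for the barrier in electronic energy above the minimum at the reactant end of the path at ωB97M-V/def2-TZVP//B3LYP-D3(BJ)/def2-SVP in the gas phase lies 35.0 kcal/mol under the calculated value.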